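`c1(cc(ccc1)Cc1s[c:4]2c(cc[cH:2][c:6]2-[n:5]2[c:7]([CH3:3])c(C(NCCOC)=O)c[n:1]2)c1)C(F)(F)F`
`[c:15]12[c:14](-[c:11]3[cH:12]ccc[c:10]3[CH3:13])[n:9]c([nH]c2ccc(c1)-c1cc[nH]n1)=O`

The moving part in each molecule is a single bond between two aromatic rings: N5-C6 in `c1(cc(ccc1)Cc1s[c:4]2c(cc[cH:2][c:6]2-[n:5]2[c:7]([CH3:3])c(C(NCCOC)=O)c[n:1]2)c1)C(F)(F)F` (compound P) and C11-C14 in `[c:15]12[c:14](-[c:11]3[cH:12]ccc[c:10]3[CH3:13])[n:9]c([nH]c2ccc(c1)-c1cc[nH]n1)=O` (compound Q). Structures and energies were produced by OrbMol v2 (a neural network potential). Both drawings place one methyl group and one fused ring system beside the axis, and each ring offers an atom to either edge of the bond. In each the step is a biaryl-type turn through the plane. The drawings differ at the axis itself. In compound P the bond runs from a nitrogen of a five-membered ring holding the adjacent pair N1-N5 to a carbon of a benzene ring, and that benzene ring is fused to a five-membered ring containing sulfur. In compound Q the bond runs from a carbon of a benzene ring to a carbon of a six-membered ring holding two nitrogen atoms and a carbonyl group, and that ring is fused to a second benzene ring. The methyl group and the bare nitrogen share a ring in compound P and sit on separate rings in compound Q.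

Around N5-C6 of compound P, C4 belongs to a fused ring, C2 bears a hydrogen, C7 bears a methyl group and N1 is bare. At the top of the barrier C7 of compound P faces C2 and N1 faces C4. In the starting form the twist about N5-C6 of compound P is about 50°, at the top of the barrier 0°, in the final form about 50°. Of the two hydrogens that meet at the inner edge, H3 belongs to the methyl group and H2 to the six-membered ring. At the top of the barrier, where C7 of compound P meets C2, H3···H2 is down to 2.05 Å.

Next to the axis of compound Q, C15 belongs to a fused ring, N9 is bare, C10 bears a methyl group and C12 bears a hydrogen. Going through the plane brings C10 of compound Q past N9 and C12 past C15. The twist about C11-C14 of compound Q goes from about 60° in the starting form to 17° at the top of the barrier and to about 60° in the final form. The atom H13 is one of the methyl hydrogens. On the edge where C10 of compound Q faces N9, the closest contact at the top of the barrier is H13···N9 at 2.44 Å.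

The potential stands in for ωB97M-V/def2-TZVPD. Every bond stays in place along both paths, and the starting and final forms share one drawing. Counting starts at the first minimum, with gas-phase electronic energy. The two paths pass over a saddle point 3.5 kcal/mol above the start for compound P and a 12.8 kcal/mol barrier for compound Q. A single starting conformer stands behind each barrier. End minus start of compound P is 0.1 kcal/mol, too little to call one the lower. Each molecule has a single computed transition state here, and more may exist. The end of compound Q lies at 0.0 kcal/mol against the start, which counts as level. Which molecule has the higher barrier? Compound Q has the higher barrier, 9.3 kcal/mol above that of compound P. Away from the axis, compound P carries an amide with a methoxyethyl chain and a benzyl group bearing a trifluoromethyl group, while compound Q carries a further five-membered ring with two adjacent nitrogen atoms. These are different molecules, so a gap in barrier need not come from the axis alone.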